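`O=[S:8]1(=O)[CH2:10][CH:9]=[CH:2][C:5](F)=[CH:4][CH2:1]1`

Sulfur S8 carries two oxygens and has a methylene carbon on either side, C1 and C10, in the sulfone `O=[S:8]1(=O)[CH2:10][CH:9]=[CH:2][C:5](F)=[CH:4][CH2:1]1`. Next to those methylene carbons stand the alkene carbons C4 and C9, and the one fluorine sits on C5, the neighbour of C4. The reaction as drawn is `O=[S:8]1(=O)[CH2:10][CH:9]=[CH:2][C:5](F)=[CH:4][CH2:1]1>>O=[S:8]=O.F/[C:5](=[CH:2]/[CH:9]=[CH2:10])[CH:4]=[CH2:1]`. The step drawn here, read from left to right, is a cheletropic loss of sulfur dioxide from a 2,7-dihydrothiepine 1,1-dioxide to a hexa-1,3,5-triene whose middle double bond is cis along the chain. The ring of this sulfone has seven atoms, one sulfur and six carbons, and it holds two carbon-carbon double bonds. Those double bonds are C9-C2 and C5-C4, joined through the single bond C2-C5. Two molecules stand on the product side. One is sulfur dioxide, `O=[S:8]=O`, made up of S8 and its two oxygens. The other is the open chain `[CH2:10]=[CH:9]/[CH:2]=[C:5](/F)[CH:4]=[CH2:1]`, with six carbons in the order C10, C9, C2, C5, C4, C1, and a methylene end at C10 and at C1. Two bonds break: C10-S8 and C1-S8. No two atoms become newly joined. Within the chain, C10-C9 rises to a double bond, C2-C5 rises to a double bond and C4-C1 rises to a double bond. C9-C2 drops to a single bond, and C5-C4 drops to a single bond.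

The two levels differ in how the energy is computed, not in the structures: the geometries are those of B3LYP-D3(BJ)/def2-SVP; all energies are electronic energies in the gas phase; by reaction energy is meant the difference between the separate, relaxed molecules of the two sides. The reaction energy of this step is 9.4 kcal/mol at B3LYP-D3(BJ)/def2-SVP, 18.2 kcal/mol at ωB97M-V/def2-TZVP; that is a shift of +8.8 kcal/mol. Within the class, over 137 counted steps, the median shift is +7.2 kcal/mol, with eight of ten between +5.3 kcal/mol and +8.6 kcal/mol; this step is among those counted and lies over that span. For a further step in this class, the estimate of the reaction energy at ωB97M-V/def2-TZVP is the value at B3LYP-D3(BJ)/def2-SVP plus 7.2 kcal/mol, allowing 1.9 kcal/mol, as far as that span reaches from the median; what the margin covers is the shift's spread among the counted steps, not the error of either level. On this step: 9.4 kcal/mol plus 7.2 kcal/mol gives 16.6 kcal/mol, against 18.2 kcal/mol at ωB97M-V/def2-TZVP; the difference, 1.6 kcal/mol, is inside the margin; a step beyond the span's end nearer the median can still lie inside the margin, which is the span's longer side.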